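Which bonds have to be made and broken in `FC(F)(F)c1ccc([C:2]2=[CH:5][C@H:9]3CC[C@@H:6]2[C:3]3=[O:8])cc1>>[O+:8]#[C-:3].FC(F)(F)c1ccc([C:2]2=[CH:6]CC[CH:9]=[CH:5]2)cc1`? Two bonds break, C9-C3 and C6-C3, and no bond forms between atoms that were apart. The other four changes are changes of order between atoms that stay bonded.

What does the reactant look like as drawn? It is a bicyclic ketone with C9 and C6 as its two bridgeheads. Three bridges join them. One is C3 alone, which carries O8 as a carbonyl group. One is a pair of methylene carbons. The third is the link of C5 and C2, drawn as a double bond, with C5 bonded to C9 and C2 bonded to C6. C2 also carries a phenyl ring, which has a trifluoromethyl group in the para position.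

What happens at the carbonyl bridge? C3 is bonded to C9, C6 and O8. Once C9-C3 and C6-C3 break, O8 is the one partner C3 keeps, so the bridge leaves as carbon monoxide, and C3-O8 rises to a triple bond.

What becomes of the six ring carbons that remain? They form one six-membered ring: C2, C5, C9, the two methylene carbons and C6. C9-C5 rises to a double bond, and C2-C6 rises to a double bond. C5-C2 drops to a single bond, and it now joins the two double bonds of a cyclohexadiene. The aryl group stays on C2, an inner carbon of that diene.

How high is the saddle point between the ketone and these two products?

Each number in a solvent rests on single points at the gas-phase geometries, in electronic energy at B3LYP-D3(BJ)/def2-SVP, and is set against the gas phase; the barrier is counted from the minimum at the reactant end of the path; up to 0.5 kcal/mol counts as about the same. The calculation finds a barrier of 34.6 kcal/mol in the gas phase for this extrusion of carbon monoxide.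

With the conductor-like model, acetonitrile raises the barrier by 1.9 kcal/mol; toluene raises it by 1.0 kcal/mol. With SMD, acetonitrile raises the barrier by 2.9 kcal/mol; toluene raises it by 2.1 kcal/mol. For toluene SMD leaves the barrier 1.1 kcal/mol above the conductor-like model's, the larger of the two gaps between the models.

By charge is meant the IAO charge. The labelled atoms are the bridgeheads C9 and C6, the alkene carbons C5 and C2, and the carbonyl pair C3 and O8; at them C9-C3 and C6-C3 break, C9-C5 and C2-C6 rise to double bonds, C5-C2 drops to a single bond, and C3-O8 rises to a triple bond. At the transition state the labelled atoms bear 0.41 e less charge, signs aside, than at the reactant end of the path. In every 100 steps computed alike whose labelled atoms bear over 0.10 e less charge, signs aside, at the transition state, acetonitrile in the conductor-like model lowers the barrier in 31, raises it in 33 and leaves it about the same in 36: this step belongs to the 33 with the higher barrier; in SMD acetonitrile raises this step's barrier.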